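`[CH2:3]1[CH2:6][C@@H:1]([CH2:2][N:4]([CH2:7]1)S(C)(=O)=O)[C:5](Nc1cc(c(Cl)cc1)F)=O`

The part that moves is the ring C7-C3-C6-C1-C2-N4, and you asked what it costs to set that ring moving. Here is the molecule: `[CH2:3]1[CH2:6][C@@H:1]([CH2:2][N:4]([CH2:7]1)S(C)(=O)=O)[C:5](Nc1cc(c(Cl)cc1)F)=O`

Start and end are drawn alike, with no bond made or broken. The step is a piperidine ring moving out of its chair. N4 carries the methylsulfonyl group, and C1 carries C5, the carbonyl carbon of an amide whose nitrogen holds a phenyl ring bearing chlorine and fluorine. C5 on C1 is equatorial in the starting chair. A chair lies at the start and a twist-boat at the end. A neural network potential named OrbMol v2 gave both energies and geometries.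

The forecaster, shown only the drawing and the motion, took the ring for a relative of cyclohexane, with the changes coming mainly from N4. The sulfonyl group, it argued, pulled the nitrogen lone pair into partial delocalisation, leaving N4 flatter and already holding part of the torsional change the chair had to make on leaving. The shorter bonds around N4 were judged to tighten the geometry too little to outweigh that softness. The barrier was placed at the half-chair-like passage, where several ring torsions eclipsed at once, and a little below the value for the all-carbon ring. The amide at C1 was thought to meet only mild new crowding in the twist-boat, and the methylsulfonyl group was thought to avoid severe flagpole contacts through its flattened attachment. In the gas phase, the forecaster pictured the amide hydrogen reaching towards a sulfonyl oxygen across C2, a weak contact that developed late on the path and ought to lower the end point more than the barrier. The aryl ring was dismissed as too remote to matter.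

Now for the calculation. The potential mimics ωB97M-V with def2-TZVPD. It followed the ring along the motion described above. Counting starts at the first minimum, with gas-phase electronic energy. The chair leaves over a 10.0 kcal/mol barrier. The barrier is that of one starting conformer. For the barrier the guess was 9.5 kcal/mol, 0.5 kcal/mol too low. The second minimum sits 4.9 kcal/mol above the first. That leaves 5.1 kcal/mol for the reverse step. On end minus start the forecaster said 4.0 kcal/mol, which is 0.9 kcal/mol too low.

Two readings trace the path. The angle sum at N4 moves from about 350° through 352° at the saddle to about 345°. At the transition state the ring's puckering amplitude comes to 0.59 Å; it is 0.57 Å in the chair and 0.80 Å in the twist-boat. The other chair lies beyond this step and was not calculated.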